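`CO[C:5]1=[CH:8][CH:6]=[CH:7]C1.FC(F)(F)[CH:1]=[O:9]>>CO[C@:5]12C[C@H:7]([CH:6]=[CH:8]1)[O:9][C@@H:1]2C(F)(F)F`

`CO[C:5]1=[CH:8][CH:6]=[CH:7]C1.C[CH:1]=[O:9]>>CO[C@:5]12C[C@H:7]([CH:6]=[CH:8]1)[O:9][C@@H:1]2C`

The two reactions drawn here belong to one class: read from left to right, each is a hetero-Diels-Alder reaction of a diene with a heterodienophile.

The diene is the same in both reactions: a five-membered carbon ring with double bonds between C5 and C8 and between C6 and C7, a methoxy group on C5, and a methylene carbon joining C7 back to C5. The partner in each case is an aldehyde, its carbonyl carbon C1 double-bonded to the oxygen O9 and carrying one hydrogen. In the trifluoromethyl member that aldehyde is trifluoroacetaldehyde; in the methyl member it is acetaldehyde. The group on C1 is the one thing changed from one member to the other, and C1 is itself a reacting atom, one that gains a bond. The bond changes are the same in both members. Two bonds form: C5-C1 and C7-O9. No bond breaks outright. C1-O9 drops to a single bond, C5-C8 drops to a single bond, C6-C7 drops to a single bond, and C8-C6 rises to a double bond. Each product is a bridged bicycle. A six-membered ring runs through C5, C1, O9, C7, C6 and C8, and the methylene carbon bridges C5 and C7. The methoxy group stays on C5, and C1 keeps its hydrogen and its group.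

The energies at both levels rest on the geometries optimised at B3LYP-D3(BJ)/def2-SVP; the kind of energy and the medium stay the same throughout: electronic energy, in the gas phase; the two barriers have one kind of zero: the separated molecules; which barrier is the lower is said only for gaps over 1.0 kcal/mol.

At B3LYP/def2-SVP the barrier is 16.3 kcal/mol for the trifluoromethyl member and 28.4 kcal/mol for the methyl member; the gap is 12.1 kcal/mol, and the lower barrier is the trifluoromethyl member's.

At B3LYP-D3(BJ)/def2-SVP the calculation gives 8.4 kcal/mol for the trifluoromethyl member and 20.9 kcal/mol for the methyl member, a gap of 12.5 kcal/mol with the trifluoromethyl member as the lower.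

The barriers move by -7.9 kcal/mol for the trifluoromethyl member and by -7.5 kcal/mol for the methyl member between B3LYP/def2-SVP and B3LYP-D3(BJ)/def2-SVP; the gap, the methyl member's barrier less the trifluoromethyl member's, goes from +12.1 kcal/mol to +12.5 kcal/mol: a move of 0.4 kcal/mol.

Across 509 counted pairs of 516 reactions in this class, the sizes of the moves have these medians: 7.2 kcal/mol for a barrier, 0.3 kcal/mol for a gap; for eight of ten gaps the move is 0.8 kcal/mol or less; the order that is called at B3LYP/def2-SVP, in 349 pairs, stands at B3LYP-D3(BJ)/def2-SVP in 322, is turned round in 2 and is too close to call in 25; the count holds this pair too.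

For a further pair of this class, carry the gap over from B3LYP/def2-SVP to B3LYP-D3(BJ)/def2-SVP unchanged and allow 0.8 kcal/mol, which covers eight cases of ten; against a gap's 0.3 kcal/mol, a barrier's own median move is 7.2 kcal/mol: twice as much or more; none of these numbers says how accurate either level is.

For this pair the gap's move is 0.4 kcal/mol: within the 0.8 kcal/mol of eight in ten; and the order stands: the lower barrier is the trifluoromethyl member's at B3LYP/def2-SVP and at B3LYP-D3(BJ)/def2-SVP.

How often such an estimate holds was counted on some computed cases of the class; for further cases it may hold less often.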